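In `N#C[c:2]1[cH:6][cH:3]o[cH:4]1` the cyano group stands on C2, and C2 is bonded to C4, one of the two ring carbons next to the oxygen. The other such carbon, C3, is bonded to C6, which carries only a hydrogen. In `[CH2:8]=[CH:5]C(=O)C(F)(F)F` the carbonyl group, with its trifluoromethyl group, stands on C5, and C8 is a bare methylene end.

Which ends can meet? Two bonds must form, and there are two ways to pair the ends. On the meta paths C3-C8 forms and C4-C5 forms, as in `N#C[c:2]1[cH:6][cH:3]o[cH:4]1.O=C(C(F)(F)F)[CH:5]=[CH2:8]>>N#C[C:2]1=[CH:6][C@@H:3]2O[C@H:4]1[C@@H:5](C(=O)C(F)(F)F)[CH2:8]2`. On the para paths C3-C5 forms and C4-C8 forms, as in `N#C[c:2]1[cH:6][cH:3]o[cH:4]1.O=C(C(F)(F)F)[CH:5]=[CH2:8]>>N#C[C:2]1=[CH:6][C@H:3]2O[C@@H:4]1[CH2:8][C@@H:5]2C(=O)C(F)(F)F`. On all of them C6-C2 rises to a double bond, while C3-C6, C2-C4 and C5-C8 drop to single bonds. Each pairing comes as endo and as exo, which makes four paths: exo meta, endo meta, exo para and endo para. The bonds alone cannot separate an endo path from its exo partner, so relative stereochemistry is what tells those two apart.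

What could be guessed from the structures alone? The forecaster reasoned that the cyano group would pull density from C4 and leave C3 as the richer end. The forecaster judged that C8 should be the most electrophilic carbon of the alkene. It reasoned that pairing C3 with C8 would be the matched choice and that the para paths would lie somewhat higher. The forecaster expected that the conjugated ketone would lower the endo barriers through orbital contact. It judged that this endo preference would be larger than the regiochemical one. The forecaster expected that the barriers would rise from the endo meta path through the endo para path and the exo meta path to the exo para path.

Energies are given in electronic energy at ωB97M-V/def2-TZVP//B3LYP-D3(BJ)/def2-SVP in the gas phase, unless something else is named, and a barrier is counted from the separated molecules. The blind forecast that the barriers would rise in the order the endo meta path, the endo para path, the exo meta path and the exo para path does not hold: in rising order of the barrier in electronic energy above the separated molecules at ωB97M-V/def2-TZVP//B3LYP-D3(BJ)/def2-SVP in the gas phase: the endo para path, 15.1 kcal/mol; the endo meta path, 16.3 kcal/mol, and the exo para path, 16.4 kcal/mol, and the exo meta path, 17.3 kcal/mol, about the same.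

What separates the two endo paths? The barrier in electronic energy above the separated molecules at ωB97M-V/def2-TZVP//B3LYP-D3(BJ)/def2-SVP in the gas phase of the endo para path lies 1.2 kcal/mol below that of the endo meta path. Of this pair, the endo para path is favoured over the endo meta path, of the paths computed. And the exo paths? The barrier in electronic energy above the separated molecules at ωB97M-V/def2-TZVP//B3LYP-D3(BJ)/def2-SVP in the gas phase of the endo para path lies 1.3 kcal/mol below that of the exo para path. For the other exo path, the barrier in electronic energy above the separated molecules at ωB97M-V/def2-TZVP//B3LYP-D3(BJ)/def2-SVP in the gas phase of the exo meta path lies 2.2 kcal/mol above that of the endo para path. How wide is the whole series? It spans a range of 2.2 kcal/mol between the lowest and the highest value of the barrier in electronic energy above the separated molecules at ωB97M-V/def2-TZVP//B3LYP-D3(BJ)/def2-SVP in the gas phase in the series.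

A barrier says nothing about the shape of a saddle point, so the geometries have to be asked. What convention applies to them? The charges are IAO charges and the bond orders are of Wiberg's kind, in the IAO basis, at B3LYP-D3(BJ)/def2-SVP. Which of the two new bonds has come further on each path?

The exo meta saddle point has lengths of 1.93 Å for C3-C8 and 2.39 Å for C4-C5 at the transition state of the exo meta path, and C3-C8 is further along than C4-C5 at the transition state of the exo meta path. As for its place on the path, the transition state of the exo meta path is central.

The endo meta saddle point has lengths of 1.87 Å for C3-C8 and 2.54 Å for C4-C5 at the transition state of the endo meta path, and at the transition state of the endo meta path, C3-C8 is further along than C4-C5. Along the path, the transition state of the endo meta path is central.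

Now the para pairing. The exo para saddle point has lengths of 2.57 Å for C3-C5 and 1.88 Å for C4-C8 at the transition state of the exo para path, and at the transition state of the exo para path, C3-C5 is less advanced than C4-C8. Its position is plain too: the transition state of the exo para path is central.

The endo para saddle point has lengths of 2.67 Å for C3-C5 and 1.87 Å for C4-C8 at the transition state of the endo para path, and C4-C8 is further along than C3-C5 at the transition state of the endo para path. Here the transition state of the endo para path is early.

What do the two ring ends carry on the endo pair? The endo para saddle point shows a charge of 0.08 e on C3 at the transition state of the endo para path and a charge of 0.08 e on C4. The endo meta saddle point shows a charge of 0.07 e on C3 at the transition state of the endo meta path and a charge of 0.09 e on C4.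

Does the endo gap hang on the method? One check stands in the calculation: a barrier on the endo meta path of 10.4 kcal/mol in electronic energy above the separated molecules at B3LYP-D3(BJ)/def2-SVP in the gas phase. Beside it stands a barrier on the endo para path of 8.4 kcal/mol in electronic energy above the separated molecules at B3LYP-D3(BJ)/def2-SVP in the gas phase.

One question remains: where do the four products lie? In rising order of the reaction energy in electronic energy between the separate, relaxed molecules of the two sides at ωB97M-V/def2-TZVP//B3LYP-D3(BJ)/def2-SVP in the gas phase: the endo meta path, -13.9 kcal/mol, and the endo para path, -13.9 kcal/mol, and the exo para path, -13.6 kcal/mol, and the exo meta path, -13.5 kcal/mol, about the same.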